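The reactant `C[C:6]1([CH:1](N)[CH:3]=O)[CH2:7]O1` is an epoxide whose ring is made of C6, C7 and an oxygen atom. C6 carries a methyl group and the side-chain carbon C1. C1 in turn bears an amino group and the formyl carbon C3. C7 is the methylene corner of the ring, bonded to C6 and to the ring oxygen. In the product `C/[C:6](=[CH:1]\N)O[CH2:7][CH:3]=O` the three-membered ring is gone. The oxygen keeps both of its carbon neighbours and now sits as an ether link between C6 and C7.

Setting the two drawings side by side gives the list of changes. C7-C6 breaks. C3-C1 breaks as well. C7-C3 forms, so the aldehyde group hangs on the methylene carbon in the product. C6-C1 rises to a double bond, with the amino group at one end of it and the ether oxygen and the methyl group at the other. With labels the whole step reads `C[C:6]1([CH:1](N)[CH:3]=O)O[CH2:7]1>>C/[C:6](O[CH2:7][CH:3]=O)=[CH:1]\N`. The four reacting carbons, C1, C6, C7 and C3, close a ring of four atoms at the saddle point.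

What would a chemist say from the drawings alone? The forecaster pictured the formyl carbon shifting between two carbons across a single bond in a four-centred array. It reasoned that shifts of this kind cost a lot of energy. The amino group was expected to help by feeding electron density into the growing double bond as the bond to the formyl carbon stretched. The ring oxygen and the methyl group were thought to steady the electron deficiency at the ring carbon that they sit on. The forecaster argued that the new bond would have to be made at a carbonyl carbon by a carbon that is itself giving up a bond, so that the barrier should stay high in spite of this help. For the geometry, the forecaster expected the breaking bond to the formyl carbon to be clearly stretched and the forming bond to be still long, so that the breaking bond should be the further along of the two.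

Now the geometry at the saddle point. The calculation gives lengths of 1.93 Å for C7-C6 and 1.65 Å for C3-C1 and 1.91 Å for C7-C3 at the transition state. On the breaking bond to the formyl carbon: the forecast of 2.05 Å for C3-C1 came out 0.40 Å too long. On the forming bond: the forecast of 2.20 Å for C7-C3 came out 0.29 Å too long.

Lengths of forming and breaking bonds are awkward to compare directly, and bond orders do that job. A word on terms: by bond order is meant the Wiberg bond order in the IAO basis, by charge the IAO charge, at B3LYP-D3(BJ)/def2-SVP on the data set's geometries. On how far each has come, the calculation gives this much: C3-C1 stands at 22% of its change in bond order at the transition state, and C7-C3 stands at 58% of its change in bond order. On these two changing bonds: the blind forecast that C3-C1 would be further along than C7-C3 at the transition state does not hold: at the transition state, C7-C3 is further along than C3-C1. For the ring bond, C7-C6 stands at 74% of its change in bond order at the transition state. Against the other breaking bond, at the transition state, C7-C6 is further along than C3-C1. The bond between the two carbons that end up doubly bonded appears as C6-C1 with a bond order of 1.08 at the transition state. For the whole set, the three forming and breaking bonds have made 51% of their change in bond order on average, and the saddle point is central.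

Where does the charge sit on the four-membered array? The calculation puts a charge of 0.40 e on C6 at the transition state and a charge of -0.18 e on C7. The formyl carbon and the carbon that bears the amino group carry a charge of 0.21 e on C3 and a charge of -0.09 e on C1.

That leaves the energies, and a convention for them: what follows is electronic energy at B3LYP-D3/TZVP in the gas phase wherever nothing else is named, with each barrier counted from the reactant as the data set optimised it on its own. The saddle point and the energies, at B3LYP-D3/TZVP, come from the RGD1 data set, which assigned the saddle point to this reaction with a trained classifier and reports no path followed from it at a DFT level; ours, on the data set's geometries, are the bond orders and charges, at B3LYP-D3(BJ)/def2-SVP. The data set lists this step in the opposite direction: the side told here as the reactant is the one that it lists as the product, and the barrier told here is counted from the data set's own energies of the saddle point and of that side.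

How high is the climb? The calculation gives a 66.8 kcal/mol barrier in electronic energy at B3LYP-D3/TZVP in the gas phase (above the reactant as the data set optimised it on its own). On the height of the barrier: the blind forecast of 47.0 kcal/mol for the barrier in electronic energy at B3LYP-D3/TZVP in the gas phase (above the reactant as the data set optimised it on its own) came out 19.8 kcal/mol too low. For the two sides of the step the calculation gives a reaction energy in electronic energy at B3LYP-D3/TZVP in the gas phase (between the molecules of the two sides, each as the data set optimised it on its own) that comes to -3.8 kcal/mol. For the way back the calculation gives a reverse barrier of 70.6 kcal/mol in electronic energy at B3LYP-D3/TZVP in the gas phase (above the product as the data set optimised it on its own).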